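On the substrate as drawn, `c1(C(OCC)=O)c(N2CCN(CC2)c2n(C)ncc2)c2c([c:7](OC)[cH:9]cc2)nc1`, C9 carries only a hydrogen, and its neighbour C7 carries the methoxy group. The ester group and the amine nitrogen sit on the other ring. The partner is the methyl radical, `[CH3:3]`, and the product is `N1(c2c3C=C[C@@H:9]([C:7](OC)c3ncc2C(OCC)=O)[CH3:3])CCN(c2n(ncc2)C)CC1`. In the product C9 carries both its hydrogen and the methyl carbon C3, and C7 is drawn as a radical carbon that keeps its methoxy group. C9-C3 forms, and C7-C9 becomes a single bond.

As drawn, the step is an attack of a small carbon radical on a ring carbon of a six-membered aromatic ring.

The forecaster reasoned that only one ring of the fused system would give up its aromatic stabilisation. It expected the step to be easier than addition to an isolated benzene ring because the fused ring would have less to lose. The forecaster reasoned that the radical at C7 would spread into the pyridine ring and along the remaining carbon-carbon double bond. It expected this spreading to bring the barrier below the one for benzene. The forecaster also reasoned that an exothermic step with such a barrier should have an early transition state with a long forming bond. It judged that C9-C3 should stay near the usual length for methyl additions to aromatic rings.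

How far apart are C9 and C3 at the transition state? The computed structure has a C9-C3 distance of 2.21 Å in the transition structure and a C7-C9 distance of 1.39 Å at the saddle. The forecast of 2.31 Å for C9-C3 turned out 0.10 Å too long. For the ring bond, the two sides of the step show C7-C9 of length 1.37 Å at the path's start and a C7-C9 distance of 1.50 Å at the path's product end. The new bond in the product comes to a C9-C3 distance of 1.55 Å at the product end of the path.

Now the energies: counting starts at the separate molecules, with gas-phase electronic energy. A neural network potential named OrbMol v2 supplied the energies and structures. The step costs a barrier of 7.9 kcal/mol. The blind forecast of 7.5 kcal/mol for the barrier came out 0.4 kcal/mol too low. For the balance of the whole step, the computation returns a reaction energy that comes to -19.4 kcal/mol between the separate, relaxed molecules of the two sides. The path began from one starting conformer. The potential approximates ωB97M-V with def2-TZVPD. A shift fitted to DFT on like steps raised the energy of the separated reactants by four tenths of a kcal/mol.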